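I start with what is drawn. `Cl[C:1]1=[CH:7][CH:3]=[CH:8]C1` is a five-membered ring with chlorine on C1. C1 is double-bonded to C7, C7 is joined to C3, and C3 is double-bonded to C8. A methylene carbon closes the ring between C8 and C1. So C1 and C8 are the two ends of the diene, and only C1 carries a substituent. Next comes `C[C:4]#[C:9]C#N`. C4 carries a methyl group, C9 carries a cyano group, and the two share a triple bond. The two alkyne carbons differ, so the partners can line up in two ways. I write down both.

The meta path is `Cl[C:1]1=[CH:7][CH:3]=[CH:8]C1.C[C:4]#[C:9]C#N>>C[C:4]1=[C:9](C#N)[C@@H:8]2C[C@@:1]1(Cl)[CH:7]=[CH:3]2`. Here C1-C4 forms and C8-C9 forms. The chlorine-bearing carbon ends up bonded to the methyl-bearing carbon. The ortho path is `Cl[C:1]1=[CH:7][CH:3]=[CH:8]C1.C[C:4]#[C:9]C#N>>C[C:4]1=[C:9](C#N)[C@:1]2(Cl)C[C@H:8]1[CH:3]=[CH:7]2`. Here C1-C9 forms and C8-C4 forms. The chlorine-bearing carbon ends up bonded to the cyano-bearing carbon. The rest of the skeleton changes alike in both. C7-C3 rises to a double bond. C1-C7 drops to a single bond, and C3-C8 drops to a single bond. The triple bond of the alkyne becomes a double bond as drawn. In each path the reacting atoms form a ring of six atoms at the transition state.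

Before any number I set down what the forecaster expected from these structures. The forecaster reasoned that chlorine would act as a weak donor through its lone pairs and enlarge the occupied orbital's coefficient at C8. The forecaster reasoned that the cyano group would pull the largest coefficient of the empty orbital onto C4. That pairing of orbitals would join C8 to C4 and C1 to C9, the ortho arrangement. The forecaster argued that the meta arrangement would bring chlorine and methyl hard against one another at C1-C4. The forecaster expected that the ortho transition state would lie below the meta one. A figure for the gap was guessed too, with chlorine taken as only a mild director.

For energies, unless the sentence names something else, read every energy as electronic energy at ωB97M-V/def2-TZVP on geometries from B3LYP-D3(BJ)/def2-SVP in the gas phase and every barrier as measured from the separated molecules. On the ranking of the two barriers, the blind forecast that the ortho path would have the lower barrier does not hold: the barrier in electronic energy above the separated molecules at ωB97M-V/def2-TZVP//B3LYP-D3(BJ)/def2-SVP in the gas phase on the meta path, 18.4 kcal/mol, is lower than that on the ortho path, 19.5 kcal/mol. The blind forecast of 2.0 kcal/mol for the gap by which the ortho path would lie below the other, both barriers taken in electronic energy above the separated molecules at ωB97M-V/def2-TZVP//B3LYP-D3(BJ)/def2-SVP in the gas phase, came out 3.1 kcal/mol too large.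

Now I walk each path to its saddle point and look at the two new bonds. For progress along a bond, by bond order is meant the Wiberg bond order in the IAO basis, at B3LYP-D3(BJ)/def2-SVP. I take the meta path now. The optimised structure has C1-C4 at 2.24 Å and C8-C9 at 2.28 Å at the meta transition state. At the meta transition state, C1-C4 and C8-C9 are about equally far along. On average the two forming bonds stand at 32% of their change in bond order at the meta transition state.

Then I turn to the ortho path. Its saddle point has C1-C9 at 2.49 Å and C8-C4 at 2.07 Å at the ortho transition state. C8-C4 is further along than C1-C9 at the ortho transition state. On average the two forming bonds stand at 32% of their change in bond order at the ortho transition state.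

I can now set the two paths side by side. The meta path is favoured over the ortho path, of the paths computed: the barrier in electronic energy above the separated molecules at ωB97M-V/def2-TZVP//B3LYP-D3(BJ)/def2-SVP in the gas phase of the meta path lies 1.1 kcal/mol below that of the ortho path.

How much bond change has each path made at its saddle point? The mean share of their change in bond order that the two forming bonds have made at the ortho transition state, 32%, and that at the meta transition state, 32%, are about the same. How evenly do the two forming bonds share that change? The synchronicity at the ortho transition state, 0.69, is smaller than that at the meta transition state, 0.94. Where do the saddle points stand along their paths? The transition state is early in both paths.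

And the two products, `CC1=C(C#N)[C@H]2C=C[C@]1(Cl)C2` and `CC1=C(C#N)[C@@]2(Cl)C=C[C@@H]1C2`? Each keeps the methylene carbon as a one-atom bridge. The reaction energy in electronic energy between the separate, relaxed molecules of the two sides at ωB97M-V/def2-TZVP//B3LYP-D3(BJ)/def2-SVP in the gas phase on the ortho path, -37.2 kcal/mol, is higher than that on the meta path, -38.7 kcal/mol.

One more pair of barriers remains. The barrier in electronic energy above the separated molecules at B3LYP-D3(BJ)/def2-SVP in the gas phase on the ortho path, 13.7 kcal/mol, and that on the meta path, 13.3 kcal/mol, are about the same.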